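The question is which bonds change in `Cl[C:2]#[N+:5][O-:3].C[C:6](c1ncco1)=[S:7]>>C[C@:6]1(c2ncco2)[O:3][N:5]=[C:2](Cl)[S:7]1` and what reaction energy the step has.

On the left, C2 of `[O-:3][N+:5]#[C:2]Cl` carries a chlorine atom and stands at one end of the chain C2, N5, O3, while C6 of `CC(=S)c1ncco1` carries a methyl group and an oxazole ring, attached through the ring carbon that lies between the ring oxygen and the ring nitrogen. As drawn, from left to right, this step is a 1,3-dipolar cycloaddition of a nitrile oxide to a thiocarbonyl group.

In the nitrile oxide, N5 bears a formal plus charge and O3 a formal minus charge, and C2-N5 is drawn as a triple bond. In the thiocarbonyl compound, S7-C6 is drawn as a double bond, with sulfur at its outer end. The product side has one molecule, `C[C@:6]1(c2ncco2)[O:3][N:5]=[C:2](Cl)[S:7]1`, and it is drawn with no formal charges. Two bonds form, each running from one end of the chain of three atoms to one end of the double bond: C2-S7 and O3-C6. S7-C6 drops to a single bond, and C2-N5 is drawn as a double bond on the product side. The new bonds close a five-membered ring made of C2, N5, O3, C6 and S7. On the product side C6 is bonded to both O3 and S7; it is a stereocentre, drawn in one configuration.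

The geometries, the harmonic frequencies and the energies all come from one level, B3LYP-D3(BJ)/def2-SVP in the gas phase; for both reaction energies the reactant side's energy is taken off the product side's: a difference between the separate, relaxed molecules of the two sides; in this class two molecules become one. In electronic energy the reaction energy is -43.1 kcal/mol, with zero-point energy -40.4 kcal/mol: this step's correction comes to +2.7 kcal/mol. Every vibration keeps some energy even at absolute zero, its zero-point energy; one molecule made from two has more vibrations than the two had together. Leaving the class aside and counting all 22,029 computed steps in which two molecules become one, none larger than 28 non-hydrogen atoms, the corrections have their median at +4.5 kcal/mol; +3.4 kcal/mol to +5.6 kcal/mol holds four in five; a step of an unknown class can go by this: add 4.5 kcal/mol to its electronic reaction energy, give or take 1.1 kcal/mol. That count is mostly of cycloadditions, though, and a whole class of any kind can lie outside its margin. Set apart as this class, 71 counted steps show a median correction of +3.1 kcal/mol, with +2.5 kcal/mol to +4.1 kcal/mol for four in five; the step told here stands inside that range. The class's rule gives a further step's reaction energy with zero-point energy as its electronic reaction energy plus 3.1 kcal/mol, give or take 1.0 kcal/mol, as far as that range reaches from the median; what the margin covers is the correction's spread, not the error of a reaction energy. For this step the coarser estimate is -38.6 kcal/mol, the computed value -40.4 kcal/mol: 1.8 kcal/mol away, outside the coarser rule's margin of 1.1 kcal/mol. With the class's median instead, -43.1 kcal/mol plus 3.1 kcal/mol makes -40.0 kcal/mol, 0.4 kcal/mol away from the computed -40.4 kcal/mol, inside the class's margin of 1.0 kcal/mol; of the two the class's rule lands nearer. This step's electronic reaction energy is better taken from ωB97M-V/def2-TZVP, which on the same geometries gives -52.8 kcal/mol.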